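`[H]/[N:1]=[CH:4]\C.C[C:3](=[CH:2]O)[CH3:8]`

Two bonds have to be made here, C2-C4 and H8-N1, and one has to be broken, C8-H8, in the reaction `[H]/[N:1]=[CH:4]\C.C[C:3](=[CH:2]O)[CH3:8]>>C[C:3]([CH:2](O)[CH:4](C)[NH2:1])=[CH2:8]`. The steps of its class are taken from two public data sets and computed anew: those in which the same pattern of bonds between the same elements forms, breaks and changes in order. What are the two molecules? On the left you have an imine, `[H]/[N:1]=[CH:4]\C`: N1 is doubly bonded to C4, N1 carries one hydrogen, and C4 carries one hydrogen and a methyl group. Its partner is an enol, `C[C:3]([CH3:8])=[CH:2]O`: C2 is doubly bonded to C3, C2 carries the hydroxyl group and one hydrogen, and C3 carries two methyl groups. Which of those methyl groups takes part? The one built on C8, and H8 is one of its three hydrogens. Now take the changes one by one. C2, the end of the enol double bond that bears the hydroxyl group, joins C4, the carbon of the imine double bond, and C2-C4 forms. H8 passes from C8 to N1: C8-H8 breaks and H8-N1 forms. In the same step, C3-C2 drops to a single bond, C8-C3 rises to a double bond, and C4-N1 drops to a single bond. Which atoms make up the ring at the saddle point? The reacting atoms form a ring of six atoms there: N1, C4, C2, C3, C8 and H8. And what is new in the product, `[CH2:8]=[C:3](C)[CH:2](O)[CH:4](C)[NH2:1]`? You now have a carbon-carbon bond joining C2 and C4 and a methylene end at C8. C2 bears the hydroxyl group, and C4 bears the methyl group and an amino group, whose nitrogen N1 now holds two hydrogens, the former H8 among them. Counted from the separated molecules: electronic energies, gas phase, geometries from B3LYP-D3(BJ)/def2-SVP throughout. At M06-2X/def2-TZVP this step's barrier is 31.0 kcal/mol, at ωB97M-V/def2-TZVP 32.9 kcal/mol: a move by +1.9 kcal/mol. Eight of ten of the 52 steps of its class computed alike show a move between +0.3 kcal/mol and +2.1 kcal/mol, with a median of +1.4 kcal/mol: this step lies inside that span. The barrier at M06-2X/def2-TZVP with the class's median added came within 1.1 kcal/mol of the barrier at ωB97M-V/def2-TZVP in eight of ten or more of these steps: allow for as much on a next step of the class. For this step the sum is 32.4 kcal/mol and the barrier at ωB97M-V/def2-TZVP 32.9 kcal/mol: 0.5 kcal/mol apart, within the allowance; without the median added the miss is 1.9 kcal/mol; this step is one of the 52 steps counted.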